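The step starts from two molecules. In `Fc1c(F)c(F)c([C:10]([CH:4]=[C:8]=[O:2])=[O:3])c(F)c1F`, C10 is a ketone carbon: it carries O3 as its carbonyl oxygen, C4, and a pentafluorophenyl ring with fluorine on all five free ring positions. C4 bears one hydrogen and is doubly bonded to C8, and C8 is doubly bonded to O2. The chain C4, C8, O2 is the ketene unit. In `C1C[C:1](=[O:6])C1`, cyclobutanone, C1 is the carbonyl carbon, with O6 as its oxygen and two methylene groups of the four-membered ring as its other neighbours. The product is `Fc1c(F)c(F)c([C:10]2=[CH:4][C:8](=[O:2])[O:6][C:1]3(CCC3)[O:3]2)c(F)c1F`. As drawn, from left to right, this step is a [4+2] cycloaddition of an alpha-oxoketene with a carbonyl compound to a 1,3-dioxin-4-one.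

On the product side, two bonds are new. O3-C1 forms between the ketone oxygen of the ketene partner and the carbonyl carbon of cyclobutanone, and C8-O6 forms between the central carbon of the ketene unit and the oxygen of cyclobutanone. No bond breaks as drawn; the other changes are changes of order. C1-O6 drops to a single bond, as do O3-C10 and C4-C8, and C10-C4 rises to a double bond. The new six-membered ring runs C10, C4, C8, O6, C1, O3. C1 now carries the two ring oxygens O3 and O6 beside its two methylene groups, and it is the spiro atom shared by the six-membered ring and the four-membered ring. C8, with O2 and O6, is the carbon of an ester group, and C10 is an enol ether carbon bearing the fluorinated ring.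

The energies are electronic, in the gas phase; both levels are run on one set of geometries, from B3LYP-D3(BJ)/def2-SVP; a reaction energy is the difference between the separate, relaxed molecules of the two sides. At B3LYP/def2-SVP this step's reaction energy is -24.3 kcal/mol; at B3LYP-D3(BJ)/def2-SVP it is -31.1 kcal/mol; that is a shift of -6.8 kcal/mol. Over 473 counted steps of this class, shifts run from -7.6 kcal/mol to -4.3 kcal/mol in eight cases of ten, with a median of -6.1 kcal/mol; among those counted, this step lies inside that span. Given a further step of the class, the class's rule gives that step's reaction energy at B3LYP-D3(BJ)/def2-SVP as the one at B3LYP/def2-SVP less 6.1 kcal/mol, allowing 1.8 kcal/mol, that span's farthest reach from its median; it is the shift's spread that the margin measures: how near either level comes to the true value is another matter. For this step the rule yields -24.3 kcal/mol less 6.1 kcal/mol, that is -30.4 kcal/mol; the value computed at B3LYP-D3(BJ)/def2-SVP is -31.1 kcal/mol; the two values lie 0.7 kcal/mol apart, inside the margin.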